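`[H]/N=[CH:8]\[CH:5](O)[C:3](O)=[O:2]`

Question: what does replacing the hydroxy group on C3 by a methyl group do to the barrier of the shift in which C8 moves from carbon to oxygen?

The answer starts from the structures as drawn. The hydroxy member is `[H]/N=[CH:8]\[CH:5](O)[C:3](O)=[O:2]` and the methyl member is `[H]/N=[CH:8]\[CH:5](O)[C:3](C)=[O:2]`. In each, C8 is the imine carbon and is bonded to C5, which bears a hydroxy group. C5 is bonded to C3, the carbonyl carbon, whose oxygen is O2. The reaction of the hydroxy member is `[H]/N=[CH:8]\[CH:5](O)[C:3](O)=[O:2]>>[H]/N=[CH:8]\[O:2]/[C:3](O)=[CH:5]/O`. C8-O2 forms and C5-C8 breaks. C3-O2 drops to a single bond, and C5-C3 rises to a double bond. The reacting atoms form a ring of four atoms at the transition state. The varied group sits on C3 itself, an atom inside that ring and next to O2, the atom that receives C8.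

The forecaster reasoned that the unit of C5, C3 and O2 would take on negative charge while C8 departs. It argued that a hydroxy group on C3 would already feed its lone pair into the carbonyl group, so that this carbonyl group should accept charge from C5 poorly. The forecaster also thought that O2 would then be the weaker nucleophile toward C8. It concluded that the methyl member would have the lower barrier, and it expected a moderate margin.

A word on conventions: barriers are counted from the minimum at the reactant end of the path; unless something else is named they are given in electronic energy, in the gas phase, at ωB97M-V/def2-TZVP//B3LYP-D3(BJ)/def2-SVP. On the order of the two members, the blind forecast that the methyl member would have the lower barrier holds: the barrier in electronic energy above the minimum at the reactant end of the path at ωB97M-V/def2-TZVP//B3LYP-D3(BJ)/def2-SVP in the gas phase for the methyl member, 65.8 kcal/mol, is lower than that for the hydroxy member, 72.1 kcal/mol. Stated as a difference, the barrier in electronic energy above the minimum at the reactant end of the path at ωB97M-V/def2-TZVP//B3LYP-D3(BJ)/def2-SVP in the gas phase of the hydroxy member lies 6.3 kcal/mol above that of the methyl member. The blind forecast of 3.0 kcal/mol for the gap by which the methyl member would lie below the other, both barriers taken in electronic energy above the minimum at the reactant end of the path at ωB97M-V/def2-TZVP//B3LYP-D3(BJ)/def2-SVP in the gas phase, came out 3.3 kcal/mol too small.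

Now the two transition states, for which charges are IAO charges and bond orders are Wiberg bond orders in the IAO basis, at B3LYP-D3(BJ)/def2-SVP. The calculation finds that the transition state is central in both members. The breaking bond comes up next: the share of its change in bond order that C5-C8 has made at the transition state of the hydroxy member, 68%, is larger than the share of its change in bond order that C8-C5 has made at the transition state of the methyl member, 61%. Within one member, at the transition state of the hydroxy member, C5-C8 is further along than C8-O2. Several other quantities can be taken in one go, as the two members are about the same in the share of its change in bond order that C8-O2 has made, the charge on C8 and the charge on C5, all at the transition state. At the end of the step, the reaction energy in electronic energy between the minima at the two ends of the path at ωB97M-V/def2-TZVP//B3LYP-D3(BJ)/def2-SVP in the gas phase for the hydroxy member, 26.0 kcal/mol, is higher than that for the methyl member, 10.1 kcal/mol.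

That leaves O2, the neighbour of the varied position. In the computed structures the charge on O2 at the transition state of the hydroxy member, -0.46 e, is more negative than that at the transition state of the methyl member, -0.40 e. Which charge on O2 goes with which barrier?

In this pair the lower barrier in electronic energy above the minimum at the reactant end of the path at ωB97M-V/def2-TZVP//B3LYP-D3(BJ)/def2-SVP in the gas phase goes with the less negative charge on O2 at the transition state.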